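`C[C@@:5]1(c2ccc([N+](=O)[O-])cc2)[CH:1]=[CH:8][O:6]1>>C/[C:5](c1ccc([N+](=O)[O-])cc1)=[CH:1]/[CH:8]=[O:6]`

`C[C@@:5]1(C(F)F)[CH:1]=[CH:8][O:6]1>>C/[C:5](C(F)F)=[CH:1]/[CH:8]=[O:6]`

As drawn, from left to right, either reaction is a four-electron ring opening of a 2H-oxete.

Both reactions start from the same four-membered ring, made of C5, C1, C8 and O6, with a double bond between C1 and C8. C1 and C8 each carry one hydrogen. C5 carries no hydrogen: besides its two ring bonds it holds a methyl group and one further group. The bond that breaks is O6-C5, and no bond forms between atoms that were apart in the ring. In the same step C1-C5 rises to a double bond, O6-C8 rises to a double bond and C8-C1 drops to a single bond.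

The one change from member to member is the further group, and it sits directly on C5, an atom that loses a bond to O6. In the 4-nitrophenyl member it is a benzene ring joined to C5 through one ring carbon, with a nitro group on the ring carbon opposite. In the difluoromethyl member it is a single carbon joined to C5, holding two fluorines and one hydrogen.

Each member ends as an open-chain aldehyde with the same atoms as its starting ring. O6 is the aldehyde oxygen on C8, and C1 links C8 to C5.

The zero of both barriers is the reactant at its lowest located minimum; two barriers that lie 1.0 kcal/mol or less apart count as too close to call; each structure is optimised at B3LYP-D3(BJ)/def2-SVP, and the harmonic frequencies are computed on it at the same level; the level B3LYP-D3(BJ)/def2-SVP and the gas phase apply to every barrier here; a free energy here means 298.15 K and an ideal gas at 1 atm for every molecule.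

The barriers in electronic energy are 22.4 kcal/mol for the 4-nitrophenyl member and 24.8 kcal/mol for the difluoromethyl member: the two lie 2.4 kcal/mol apart, and the 4-nitrophenyl member has the lower barrier.

The 4-nitrophenyl member comes to a barrier of 20.3 kcal/mol in free energy, the difluoromethyl member to one of 22.0 kcal/mol; the gap is 1.7 kcal/mol, and the lower barrier is the 4-nitrophenyl member's.

From electronic energy to free energy the 4-nitrophenyl member's barrier moves by -2.1 kcal/mol and the difluoromethyl member's by -2.8 kcal/mol; taken as the difluoromethyl member's barrier less the 4-nitrophenyl member's, the gap is +2.4 kcal/mol in electronic energy and +1.7 kcal/mol in free energy, a move of 0.7 kcal/mol.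

Over 368 counted pairs, made of 264 reactions of this class, a barrier's move has a median size of 1.9 kcal/mol, a gap's move one of 0.4 kcal/mol, and eight of ten gaps move by no more than 1.0 kcal/mol; the order that is called in electronic energy, in 296 pairs, stands in free energy in 282, is turned round in none and is too close to call in 14; the count takes in this pair too.

As for a further pair of this class, the gap in free energy is usually found within 1.0 kcal/mol of the gap in electronic energy; a single barrier is another matter: its median move, 1.9 kcal/mol, is at least twice the gap's, 0.4 kcal/mol; the 1.0 kcal/mol comes from the spread of the gaps' moves and says nothing of the error of the harmonic treatment.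

The gap of this pair moves by 0.7 kcal/mol, which lies within the 1.0 kcal/mol that covers eight cases of ten; the order of the two holds, with the 4-nitrophenyl member the lower in electronic energy as in free energy.

How often such an estimate holds was counted on some computed cases of the class; for further cases it may hold less often.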